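One bond has to be made and one broken in `CCO[C:9](=O)[O:3]/[C:1](C)=[CH:8]\[C:4](CC)=[O:6]>>CCO[C:9](=O)[O:6]/[C:4](CC)=[CH:8]\[C:1](C)=[O:3]`: O6-C9 forms and O3-C9 breaks, and the ethoxycarbonyl group, with C9 at its head, passes from O3 to O6. The reactant is an enol carbonate. Besides O3, C9 carries an ethoxy group and a doubly bonded oxygen. O3 sits on the enol carbon C1, which bears a methyl group and a double bond to C8. C8 carries one hydrogen and is joined to C4, a ketone carbon that bears an ethyl group and the carbonyl oxygen O6. The chain C1, C8, C4 links O3 to O6. In the product, a new enol carbonate, C1-O3 rises to a double bond and C8-C1 drops to a single bond, leaving C1 a ketone carbon with its methyl group, while C4-C8 rises to a double bond and O6-C4 drops to a single bond, leaving C4 an enol carbon with its ethyl group and O6.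

For this reaction's class there is a card (a summary in numbers, counted over reactions of one class), made from 34 reactions that we computed ourselves; as drawn, each is a 1,5-shift of an acyl group between the two oxygens of an enol ester of a 1,3-dicarbonyl compound; they all start from an enol ester, carbonate, thiocarbonate or carbamate formed at the acetyl group of a 1,3-diketone or the formyl group of a 3-oxoaldehyde. A barrier counts from the minimum at the reactant end of the path; all energies are electronic, at ωB97M-V/def2-TZVP//B3LYP-D3(BJ)/def2-SVP in the gas phase. The card's barriers have a median of 14.8 kcal/mol; eight of ten lie between 13.8 kcal/mol and 17.5 kcal/mol. As an estimate for a member left out, the median of the others has a mean absolute error of 1.5 kcal/mol; for 71% of the members it lies within two kcal/mol. For this reaction the estimate, the median of the other members, is 14.8 kcal/mol. 17.5 kcal/mol is the barrier from this reaction's own calculation. This barrier lies at the upper edge of the span in which eight of ten of the card's barriers lie, within 0.1 kcal/mol of that end. Estimate and calculation lie 2.7 kcal/mol apart, the estimate too low; on the mean the card errs by 1.5 kcal/mol, so this miss is the larger. At the saddle point, for O6-C9 eight of ten of the card's reactions have 1.71 Å to 1.79 Å, the card estimates 1.76 Å, and the calculation gives 1.73 Å; for O3-C9 eight of ten of the card's reactions have 1.70 Å to 1.80 Å, the card estimates 1.76 Å, and the calculation gives 1.73 Å.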